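The first thought on seeing the structures goes to the pyridone in `c1c(c2NCCCCc2cc1[N+]([O-])=O)[C@]([O-:10])(OCC(F)(F)F)[NH+:2]1CCCC1.[nH:1]1[c:5](cccc1)=[O:6]>>C1CC[N:2](C1)[C@@](c1cc(cc2c1NCCCC2)[N+]([O-])=O)([OH:10])OCC(F)(F)F.c1[c:5]([n:1]ccc1)[OH:6]`. The change drawn is a proton relay by way of 2-pyridone which converts a zwitterionic tetrahedral adduct into the neutral one. In the substrate a single carbon bears O10 with its negative charge, the trifluoroethoxy group, the aryl ring and N2 with its positive charge, and N2 belongs to a five-membered ring. Two bonds to hydrogen break, N2-H2 and N1-H1, and two form, O10-H1 and H2-O6.

The forecaster pictured the pyridone as a shuttle with two working ends. It argued that in the gas phase the separated charges on nearby atoms should be very costly. It reasoned that neutralising them should release a great deal of energy and should place the transition state early on the energy scale. The forecaster judged that O10 should stay the strongest base present, and that the ammonium on a carbon bearing two oxygens should be a strong acid. The partners should lie close together at the start, so little reorganisation should be needed. The main cost was thought to be the loss of amide character in the pyridone and the stretching of two contacts. The forecaster concluded that these costs should fix the height of the barrier.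

For the lengths, the forecaster reasoned that the naked alkoxide should pull H1 first. It expected H1 to sit mostly on O10 at the saddle point. The pyridone should then become anionic in character, which should make O6 basic enough to pull H2. The forecaster concluded that the saddle point should mainly describe H2 leaving N2, with that bond stretched beyond its normal length but unbroken.

The energies and coordinates come from the neural network potential OrbMol v2. For the energies, counting starts at the minimum on the reactant side, in gas-phase electronic energy; in that minimum the molecules form a single complex. This step has a barrier of 5.3 kcal/mol. The blind guess of 3.0 kcal/mol for the barrier ended up 2.3 kcal/mol too low. For the step as a whole, the calculation returns a -0.3 kcal/mol reaction energy from start to end of the path, with the products still together as one complex. At this level, and from complex to complex, the step releases less energy than the forecaster expected. The start is one located arrangement of the partners, in one conformer, which need not be the lowest.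

Now the proton H1. The reactant has N1-H1 of length 1.05 Å at the path's start, and the saddle point has an N1-H1 distance of 1.35 Å in the transition structure. On the substrate side, the optimised saddle point has O10-H1 measuring 1.15 Å at the transition state. The forecast of 1.08 Å for O10-H1 came out 0.07 Å too short. The product has O10-H1 at 0.99 Å at the end of the path. GFN2-xTB gave the Wiberg bond orders. For this proton the saddle point carries a bond order of 0.50 for O10-H1 at the saddle beside a bond order of 0.37 for N1-H1.

The pyridone oxygen O6 is the next atom to look at. H2-O6 at the saddle point, 1.49 Å, is longer than O10-H1, 1.15 Å. The saddle point gives this contact a bond order of 0.19 for H2-O6 at the saddle, and the carbon-oxygen bond at O6 shows a bond order of 1.38 for O6-C5. The product has H2-O6 of length 1.00 Å at the path's product end.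

There remains the bond that H2 leaves at N2. The saddle point gives it a bond order of 0.70 for N2-H2 at the saddle. The reactant has N2-H2 at 1.04 Å in the path's first minimum, and the saddle point has an N2-H2 length of 1.10 Å at the saddle. The guess of 1.30 Å for N2-H2 lay 0.20 Å too long. The potential imitates ωB97M-V/def2-TZVPD. To agree with DFT on similar steps, the energy of the saddle point was lowered by three tenths of a kcal/mol. Zero-point energy is not part of the electronic energies, and a hydrogen moves in this step. Not drawn is a hydrogen bond at all three points, from a hydrogen on nitrogen of the substrate to O10.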